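`C[N+:6](=[CH2:5])[C-:7](c1cccnc1)/[CH:9]=[C:2](/C)[CH3:10]`

H10-C5 has to form and H10-C10 has to break in the reaction `C[N+:6](=[CH2:5])[C-:7](c1cccnc1)/[CH:9]=[C:2](/C)[CH3:10]>>C[N:6]([CH3:5])/[C:7](c1cccnc1)=[CH:9]\[C:2](C)=[CH2:10]`. As drawn, from left to right, this step is a [1,6] shift of hydrogen from a methyl group, cis to the dipole on the far carbon of the vinyl group, to the methylene end of a vinyl azomethine ylide, giving an N-methyl-1-aminodiene. In the reactant, N6 carries a formal positive charge and a double bond to C5, while C7 carries a formal negative charge, the pyridine ring and a single bond to C9. C9 is doubly bonded to C2, and C2 bears two methyl groups, one of which is C10 with H10 on it. Counting along the chain C10, C2, C9, C7, N6, C5 gives six atoms, and H10 has to pass from one end of this chain to the other. The rest of the chain changes as drawn: C10-C2 rises to a double bond, C9-C7 rises to a double bond, C2-C9 drops to a single bond and N6-C5 drops to a single bond. The drawn product therefore has no formal charges: N6 bears three carbons through three single bonds, C5 has become a methyl carbon, and C7, C9, C2 and C10 form a chain with two double bonds.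

For the energies, unless something else is named, barriers are counted from the minimum at the reactant end of the path and given in electronic energy, in the gas phase, at B3LYP-D3(BJ)/def2-SVP. For the bonds, the bond orders are of Wiberg's kind, in the IAO basis. Where along the path does the transition state lie? The transition state comes at 43% of the stretch of the path in which the bonds change. The atoms to look at there are H10, C5 and C10. 43% into the stretch of the path in which the bonds change, the electronic energy at B3LYP-D3(BJ)/def2-SVP in the gas phase stands at 4.6 kcal/mol above the minimum at the reactant end of the path; H10-C5 is 1.50 Å long (bond order 0.36), H10-C10 is 1.29 Å long (0.57). How high is the barrier that H10 has to cross on its way from C10 to C5? The climb comes out as a barrier of 4.6 kcal/mol at B3LYP-D3(BJ)/def2-SVP in the gas phase, in electronic energy, above the minimum at the reactant end of the path. Beside it stands a barrier of 6.8 kcal/mol at ωB97M-V/def2-TZVP//B3LYP-D3(BJ)/def2-SVP in the gas phase, in electronic energy, above the minimum at the reactant end of the path. How far have H10-C5 and H10-C10 come in bond order at the transition state? At the transition state the two forming and breaking bonds stand, on average, at 37% of their change in bond order; under 40% counts as early and over 60% as late, so it is early; the per cent of the stretch measures something else, the place on the way. In the calculation, along the path the bonds change in one stage.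

Then the atoms to watch are again H10, C5 and C10. 95% into the stretch of the path in which the bonds change, the electronic energy at B3LYP-D3(BJ)/def2-SVP in the gas phase stands at 13.7 kcal/mol below the minimum at the reactant end of the path; H10-C5 is 1.11 Å long (bond order 0.88), H10-C10 is 1.92 Å long (0.06). At 95% of that stretch the path is not yet at its end: the energy there lies 7.2 kcal/mol above the minimum at the product end of the path. The step shows a -20.9 kcal/mol reaction energy at B3LYP-D3(BJ)/def2-SVP in the gas phase, in electronic energy, between the minima at the two ends of the path.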